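I start with what is drawn. The dipole is `N#C[C:3]#[N+:9][O-:7]`. C3 carries a cyano group and is tied to N9, and N9 carries O7. The ends that can bond are C3 and O7. The alkene is `C[C:4](C)=[CH:6]C#N`. C4 carries two methyl groups. C6 carries one hydrogen and a cyano group.

Now the fork. On the cyano-bearing carbon at oxygen path, C3-C4 forms and O7-C6 forms, and I arrive at `C[C:4]1(C)[C:3](C#N)=[N:9][O:7][C@H:6]1C#N`. On the cyano-bearing carbon at carbon path, C3-C6 forms and O7-C4 forms, and I arrive at `C[C:4]1(C)[O:7][N:9]=[C:3](C#N)[C@@H:6]1C#N`. Each product is a ring of five atoms, drawn with C3 doubly bonded to N9 and C4 singly bonded to C6. On either path the reacting atoms form a ring of five atoms at the transition state. What I have to decide is which end of the dipole meets which alkene carbon.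

I note what one would expect from the structures alone. The forecaster reasoned that two effects would compete. It reasoned that the alkene's filled frontier orbital should weigh most on C4 (probably a mistake, since C4 is the electrophilic carbon and its methyl groups push that orbital towards C6), and that the dipole's empty one should weigh most on C3. That assumed pairing would speak for joining C3 to C4. The forecaster argued that space should count against this, since C3 with its cyano group would have to approach a carbon that already holds two methyl groups. It thought that the small oxygen end could reach that carbon with ease, and that C3 would sit comfortably at C6. The forecaster judged that the spatial effect would outweigh the orbital one. The forecaster expected that the cyano-bearing carbon at carbon path would have the lower barrier.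

I fix my convention for energies: unless something else is named, an energy here is an electronic energy at ωB97M-V/def2-TZVP on geometries from B3LYP-D3(BJ)/def2-SVP in the gas phase, and a barrier is counted from the separated molecules. On which barrier stands below the other, the blind forecast that the cyano-bearing carbon at carbon path would have the lower barrier holds: the barrier in electronic energy above the separated molecules at ωB97M-V/def2-TZVP//B3LYP-D3(BJ)/def2-SVP in the gas phase on the cyano-bearing carbon at oxygen path, 17.4 kcal/mol, is higher than that on the cyano-bearing carbon at carbon path, 15.0 kcal/mol. For the size of the gap, the blind forecast of 3.0 kcal/mol for the gap by which the cyano-bearing carbon at carbon path would lie below the other, both barriers taken in electronic energy above the separated molecules at ωB97M-V/def2-TZVP//B3LYP-D3(BJ)/def2-SVP in the gas phase, came out 0.6 kcal/mol too large, which counts as a hit.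

I go through the saddle points one at a time. The optimised structure has 2.16 Å for C3-C4 and 2.36 Å for O7-C6 at the transition state of the cyano-bearing carbon at oxygen path. Turning to the other path, I find 2.23 Å for C3-C6 and 2.30 Å for O7-C4 at the transition state of the cyano-bearing carbon at carbon path.

How far have the new bonds come? A word on the measure: the bond orders are of Wiberg's kind, in the IAO basis, at B3LYP-D3(BJ)/def2-SVP. Side by side, the mean share of their change in bond order that the two forming bonds have made at the transition state of the cyano-bearing carbon at oxygen path, 28%, and that at the transition state of the cyano-bearing carbon at carbon path, 27%, are about the same. On position along the path, the transition state is early in both paths.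

Do the changing bonds move evenly? Here the synchronicity at the transition state of the cyano-bearing carbon at carbon path, 0.91, is larger than that at the transition state of the cyano-bearing carbon at oxygen path, 0.80.

What lies at the end of each path? In the calculation, the reaction energy in electronic energy between the separate, relaxed molecules of the two sides at ωB97M-V/def2-TZVP//B3LYP-D3(BJ)/def2-SVP in the gas phase on the cyano-bearing carbon at oxygen path, -42.1 kcal/mol, is higher than that on the cyano-bearing carbon at carbon path, -45.6 kcal/mol.

I also look at the geometry's own level, where the barrier in electronic energy above the separated molecules at B3LYP-D3(BJ)/def2-SVP in the gas phase on the cyano-bearing carbon at carbon path, 12.0 kcal/mol, is lower than that on the cyano-bearing carbon at oxygen path, 13.5 kcal/mol.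

Now I commit. From the common zero, the barrier in electronic energy above the separated molecules at ωB97M-V/def2-TZVP//B3LYP-D3(BJ)/def2-SVP in the gas phase of the cyano-bearing carbon at carbon path lies 2.4 kcal/mol below that of the cyano-bearing carbon at oxygen path. My answer: the cyano-bearing carbon at carbon path is favoured over the cyano-bearing carbon at oxygen path, of the paths computed.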